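`C[N:3]1C[CH:2]1[OH:1].[H]/[N:4]=[N:8]\[H]>>C[N:3](C[CH:2]=[O:1])[NH:8][NH2:4]`

Of the two nitrogen atoms of the diazene, or the ring nitrogen, or the hydroxyl oxygen: whose charge turns more negative than any other on the way to the transition state?

As drawn, a three-membered ring of one nitrogen and two carbons bears a methyl group on nitrogen and a hydroxyl group on carbon; its partner is a diazene. N4-H1 and N3-N8 form, O1-H1 and N3-C2 break. The product is an open chain with an aldehyde group and a hydrazine unit.

For the starting point of the two molecules, at the reactant end of the path the two partners lie side by side in one complex.

Atom by atom, the IAO charge, at B3LYP-D3(BJ)/def2-SVP, in e at the reactant end of the path, then at the transition state, then at the product end: H1 0.33, 0.29, 0.24; O1 -0.52, -0.59, -0.37; C2 0.19, 0.23, 0.26; N3 -0.30, -0.15, -0.18; N8 -0.20, -0.18, -0.23; N4 -0.22, -0.32, -0.44.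

N4 is the diazene nitrogen that takes up the hydroxyl hydrogen H1, and on the way to the transition state N4 has become more negative by 0.10 e: the largest such shift among the named atoms.

N3 is the ring nitrogen with the methyl group, bonded to C2 at the start and to N8 at the end, and on the way to the transition state N3 has become more positive by 0.15 e: the largest such shift among the named atoms.

Again reactant end, transition state, product end of the path: the Wiberg orders (IAO basis, at B3LYP-D3(BJ)/def2-SVP) of the bonds that change: N4-H1 0.10, 0.60, 0.92; N3-N8 0.00, 0.48, 1.00; O1-H1 0.77, 0.29, 0.00; N3-C2 0.94, 0.74, 0.03; C2-O1 1.04, 1.29, 1.94; N8-N4 2.04, 1.48, 1.04.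

O1-H1 is the hydroxyl bond and N3-C2 is the ring bond next to it; at the transition state O1-H1, which breaks, has gone through 62% of its change in bond order, the most among the bonds that form or break, and N3-C2, which breaks, through 22%, the least.

O1-H1 makes up 65% of the stretching of the four forming and breaking bonds in the transition state's imaginary mode (749i cm-1): the largest share.

The Wiberg orders of an atom's own changing bonds, summed at the reactant end of the path, then at the transition state, then at the product end: N4 (N4-H1 and N8-N4): 2.14, 2.08, 1.96, with a value at the transition state that is neither its lowest nor its highest by as much as 0.10; N3 (N3-N8 and N3-C2): 0.94, 1.22, 1.03, with its highest value at the transition state.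

The six reacting atoms H1, O1, C2, N3, N8 and N4 form a ring at the transition state, and for reaching it the calculation finds a 29.1 kcal/mol barrier in electronic energy above the separated molecules at ωB97M-V/def2-TZVP//B3LYP-D3(BJ)/def2-SVP in the gas phase.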